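What does it take to carry out the step `O=[C:8]1[CH2:9][C:4](c2ccccn2)=[C:5](C(F)(F)F)[CH2:1][O:3]1>>O=[C:8]=[O:3].FC(F)(F)[C:5]([C:4](c1ccccn1)=[CH2:9])=[CH2:1]`, and how high is its barrier from one setting of the calculation to another?

Two bonds have to break, C9-C8 and C1-O3, and no bond has to form between atoms that were apart. To see what that does, walk round the reactant, `O=[C:8]1[CH2:9][C:4](c2ccccn2)=[C:5](C(F)(F)F)[CH2:1][O:3]1`. It is a six-membered ring, and its atoms in order are C8, C9, C4, C5, C1 and O3. C8 is the carbonyl carbon, and it is joined to the ring oxygen O3. C9 and C1 are the two methylene carbons. C4 bears the pyridine ring, attached through the carbon next to the pyridine nitrogen, and C5 bears the trifluoromethyl group. The one carbon-carbon double bond of the six-membered ring is C4-C5.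

Now cut the ring at C9-C8 and C1-O3. Two fragments remain. One holds C8 and O3 with the carbonyl oxygen, and there O3-C8 rises to a double bond, which gives carbon dioxide, `O=C=O`. The other is the chain C9, C4, C5, C1. In that chain C9-C4 rises to a double bond and C5-C1 rises to a double bond, while C4-C5 drops to a single bond. The result is the diene `[CH2:9]=[C:4]([C:5](=[CH2:1])C(F)(F)F)c1ccccn1`. No hydrogen moves: C9 and C1 keep their two hydrogens each and become the methylene ends of the diene. The pyridine ring stays on C4 and the trifluoromethyl group stays on C5, and their own bonds remain as drawn. The step has one saddle point between the reactant and the two products, and the question now is how high it stands.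

Energies are electronic, at B3LYP-D3(BJ)/def2-SVP; the barrier is counted from the minimum at the reactant end of the path; each number in a solvent rests on single points at the gas-phase geometries and is set against the gas phase; 0.5 kcal/mol or less counts as about the same. The calculation finds a barrier of 37.3 kcal/mol in the gas phase for this step. The conductor-like model lowers the barrier by 0.6 kcal/mol in acetonitrile and lowers it by 0.3 kcal/mol in toluene: the second counts as about the same as in the gas phase. SMD raises the barrier by 0.1 kcal/mol in acetonitrile and raises it by 0.3 kcal/mol in toluene: both count as about the same as in the gas phase. For acetonitrile SMD leaves the barrier 0.7 kcal/mol above the conductor-like model's, the larger of the two gaps between the models. The charges are IAO charges. The labelled atoms are the six atoms of the drawn ring, C8, C9, C4, C5, C1 and O3: at them C9-C8 and C1-O3 break, O3-C8, C9-C4 and C5-C1 each rises to a double bond, and C4-C5 drops to a single bond. Signs aside, the labelled atoms bear 0.24 e more charge at the transition state than at the reactant end of the path. Of every 100 steps computed alike whose labelled atoms bear over 0.10 e more charge, signs aside, at the transition state, acetonitrile in the conductor-like model lowers the barrier in 62, leaves it about the same in 21 and raises it in 17: this step is one of the 62 with the lower barrier; in SMD acetonitrile leaves this step's barrier about the same.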